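The case under discussion is this step: `CS(=O)(=O)c1nnc(-c2c(F)ccc[c:3]2[Br:2])o1.[Cu:5]<-1(<-[NH](CC[NH:6]1C)C)[N:1]1CCCC1=[O:4]>>[Cu:5]<-1([Br:2])(<-[NH:6](C)CC[NH]1C)([c:3]1c(-c2nnc(S(C)(=O)=O)o2)c(ccc1)F)[N:1]1CCCC1=[O:4]`. Beginning at the far end of the aryl partner, a methyl group sits on the sulfonyl sulfur, and that sulfur is bonded to a five-membered oxadiazole ring. The remaining carbon of the oxadiazole joins a benzene ring, at a carbon flanked by a fluorine-bearing carbon and by C3, which holds Br2. The walk then crosses to the copper complex, where Cu5 holds N1, a nitrogen of a five-membered ring whose neighbouring carbon bears O4. Cu5 also holds two nitrogens linked by an ethylene chain, each with a methyl group, and H6 sits on one of them. Arrows in the drawing mark ligands that give both electrons of the bond. The ligands on Cu5 at the start include dimethylethylenediamine and a deprotonated pyrrolidinone. The neural network potential OrbMol v2 gave both energies and geometries. At the start the two drawn molecules form a single complex. The aryl halide is not yet bound to Cu5 at the start, and its approach is part of the climb. The complex was taken as a singlet throughout. The drawing shows an oxidative addition of an aryl halide to a neutral copper complex. In the drawing Cu5-C3 and Cu5-Br2 form, and C3-Br2 breaks.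

The forecaster was given the structures, the type of step, the method and a remark on the start, and no number. The forecaster took Cu5 as an electron-rich monovalent centre, pushed on chiefly by the anionic nitrogen N1 yet still reluctant to reach the trivalent state, and it looked for a sizeable barrier. It counted the sulfonyl-bearing oxadiazole and the fluorine as withdrawing groups that lowered the carbon-bromine antibonding level and helped electrons flow from Cu5 into C3-Br2. Against this gain it set the crowding from the oxadiazole beside C3, which might twist out of the ring plane. It also reasoned that an initial contact, held by a hydrogen bond from H6 and by dispersion, stabilised the start and added to the climb. The crowded product it judged uphill, for the new bond from Cu5 to C3 and the bound bromide recovered much of the cost, but the carbon-bromine bond was gone and trivalent copper remained a poor state here. From that balance it drew a late saddle point, with the new bond already near its final length and C3-Br2 well stretched.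

OrbMol v2 was fitted to ωB97M-V/def2-TZVPD; a small network taught at that level on similar steps corrected the electronic energies. Zero-point energy is left out of the electronic energies. The measure is gas-phase electronic energy, from the starting form. On that scale the step requires a climb of 12.5 kcal/mol to the saddle point. Just one starting arrangement and conformer of the partners was followed. For the barrier the forecast came to 24.0 kcal/mol, 11.5 kcal/mol too high. The second minimum sits 2.6 kcal/mol above the first, which leaves a barrier that comes to 9.9 kcal/mol for the way back. On the end minus the start the forecaster named 7.0 kcal/mol, which is 4.4 kcal/mol too high. The geometries begin with the bond that breaks. Before the step C3-Br2 is 1.90 Å, at the saddle point 2.19 Å, after the step 2.96 Å. The guess for C3-Br2 in the transition structure, 2.25 Å, lay 0.06 Å too long. The bond from the metal to the aryl carbon comes next. Cu5-C3 is 2.05 Å in the transition structure and 1.90 Å after the step. The forecast of 1.98 Å for Cu5-C3 in the transition structure came out 0.07 Å too short. The bromide ligand completes the new set of bonds at the metal. At the saddle point Cu5-Br2 is 2.40 Å, after the step 2.35 Å. The amidate nitrogen stays on the metal through the step. At the saddle point Cu5-N1 is 1.97 Å, after the step 1.90 Å. At the saddle point the angle N1-Cu5-C3 is 91°, after the step 82°. The incoming pair of atoms also defines an angle at the metal. At the saddle point the angle C3-Cu5-Br2 is 58°, after the step 88°. The forecast gave the amine hydrogen a part at the start, and its contact with the ring carbonyl can be followed through the step. The distance H6···O4 is 2.6 Å before the step, 1.9 Å in the transition structure and 1.9 Å after the step. At the end of this step one nitrogen of the chelating ligand is held only loosely by copper.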